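`C1CC1[N+:4](=[CH2:9])[O-:8].C[C:5](C(F)(F)F)=[CH2:2]`

On the nitrone, N4 carries a cyclopropyl group and the positive charge. Its two neighbours in the reaction are O8, which holds the negative charge, and C9, a bare methylene end. On the alkene, C5 carries a methyl group and a trifluoromethyl group, and its neighbour C2 is a bare methylene end. So one alkene carbon holds both substituents and the other holds none.

Drawn out, the reaction is `C1CC1[N+:4](=[CH2:9])[O-:8].C[C:5](C(F)(F)F)=[CH2:2]>>C[C@@:5]1(C(F)(F)F)[CH2:9][N:4](C2CC2)[O:8][CH2:2]1`. The step drawn here, read from left to right, is a 1,3-dipolar cycloaddition of a nitrone to an alkene.

Two bonds form. C9-C5 joins the methylene end of the nitrone to the substituted alkene carbon, and O8-C2 joins the oxygen to the methylene end of the alkene. C9-N4 drops to a single bond, and C5-C2 drops to a single bond. N4-O8 is drawn single on both sides.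

The product is a five-membered ring. Going round it, the atoms are C5, C9, N4, O8 and C2. The cyclopropyl group is still on N4, and the drawing of the product carries no charges. C5 ends up with four carbon neighbours: the methyl carbon, the trifluoromethyl carbon, C9 and C2.

The transition state in the calculation is endo, with methyl as the reference group, and the reacting atoms form a ring of five atoms there.

To follow the path, the footing for its numbers comes next. What follows is electronic energy at B3LYP-D3(BJ)/def2-SVP in the gas phase, with each barrier counted from the complex of the two partners, wherever nothing else is named. The bond orders are of Wiberg's kind, in the IAO basis and the charges are IAO charges. The path runs in one stage.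

The pairs to watch on the climb are C9 with C5 and O8 with C2. Once 26% of the stretch of the path in which the bonds change lies behind, the electronic energy at B3LYP-D3(BJ)/def2-SVP in the gas phase has come to 8.7 kcal/mol above the complex of the two partners; C9-C5 measures 2.53 Å (bond order 0.11), O8-C2 measures 2.34 Å (0.14).

Where does the transition state lie? The transition state lies at 56% of the stretch of the path in which the bonds change.

How high does the climb go? The calculation gives a 14.8 kcal/mol barrier above the complex of the two partners, in electronic energy at B3LYP-D3(BJ)/def2-SVP in the gas phase. Beside that stands an 18.2 kcal/mol barrier above the complex of the two partners, in electronic energy at ωB97M-V/def2-TZVP//B3LYP-D3(BJ)/def2-SVP in the gas phase.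

How far have the two new bonds come at the top? At the transition state the two forming bonds stand, on average, at 42% of their change in bond order; under 40% counts as early and over 60% as late, so it is central; the per cent of the stretch measures something else, the place on the way.

The atoms to read again at the top are C9 and C5, then O8 and C2. Once 56% of the stretch of the path in which the bonds change lies behind, the electronic energy at B3LYP-D3(BJ)/def2-SVP in the gas phase has come to 14.8 kcal/mol above the complex of the two partners; C9-C5 measures 2.15 Å (bond order 0.40), O8-C2 measures 2.05 Å (0.40).

From the point at 56% of that stretch the energy has 34.0 kcal/mol yet to fall to the minimum at the product end of the path. For the step as drawn, the calculation arrives at a reaction energy that comes to -19.2 kcal/mol between the minima at the two ends of the path, in electronic energy at B3LYP-D3(BJ)/def2-SVP in the gas phase.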